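`CO[C:8]([O:4][CH2:7][C:5](C(C)(C)C)=[CH2:9])=[S:1]>>CO[C:8](=[O:4])[S:1][CH2:9][C:5](C(C)(C)C)=[CH2:7]`

`CO[C:8]([O:4][CH2:7][C:5](c1ccccc1)=[CH2:9])=[S:1]>>CO[C:8](=[O:4])[S:1][CH2:9][C:5](c1ccccc1)=[CH2:7]`

As drawn, from left to right, either reaction is a [3,3] rearrangement of an O-allylic thiono compound to the S-allylic thiolo compound, drawn as one step.

One thing differs between the two structures: the group on C5, a tert-butyl group in the tert-butyl member and a phenyl group in the phenyl member. The rest of the drawing is common to both, so one description will do. Each reactant has C8 at its heart, carrying a methoxy group, a double bond to S1 and a single bond to O4. From O4 the chain runs through the methylene carbon C7 to C5, and C5 has a double bond to the terminal methylene carbon C9.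

Bond changes, for both members: S1-C9 forms and O4-C7 breaks. C8-O4 rises to a double bond, and S1-C8 drops to a single bond. C7-C5 rises to a double bond, and C5-C9 drops to a single bond. At the transition state the reacting atoms form a ring of six atoms, a chair.

Note on position: C5 is in that ring and keeps its three neighbours, C7, C9 and the changed group. The group therefore stands next to C7 and C9, the two carbons that lose and gain a bond to a heteroatom. In each product, sulfur sits on C9, C8 carries the methoxy group and a double bond to O4, and C7 is the terminal methylene carbon.

At 1.0 kcal/mol or less a gap counts as too close to call; all barriers here come from one level, B3LYP-D3(BJ)/def2-SVP, in the gas phase; a barrier means, for both members, the height above the reactant at its lowest located minimum; each structure is optimised at B3LYP-D3(BJ)/def2-SVP, and the harmonic frequencies are computed on it at the same level; a free energy here means 298.15 K and an ideal gas at 1 atm for every molecule.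

For the tert-butyl member the barrier in electronic energy is 25.2 kcal/mol, for the phenyl member it is 26.3 kcal/mol; the tert-butyl member's is the lower by 1.1 kcal/mol.

In free energy the calculation gives 24.3 kcal/mol for the tert-butyl member and 25.4 kcal/mol for the phenyl member: the tert-butyl member has the lower barrier, by 1.1 kcal/mol.

The barriers move by -0.9 kcal/mol for the tert-butyl member and by -0.9 kcal/mol for the phenyl member between electronic energy and free energy: taken as the phenyl member's barrier less the tert-butyl member's, the gap is +1.1 kcal/mol before the change and after, the same to the tenth.

Across 143 counted pairs of 121 reactions in this class, a gap moves by 0.5 kcal/mol in the median where a barrier moves by 0.8 kcal/mol (sizes alone), and by 1.1 kcal/mol or less in eight pairs of ten; among the 79 pairs with a called gap in electronic energy the order is the same in free energy for 61, the other way round for none and too close to call for 18; the count takes in this pair too.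

Should a further pair of this class come up, the gap in electronic energy carries over to free energy as it is, within 1.1 kcal/mol in eight cases of ten; against a gap's 0.5 kcal/mol, a barrier's own median move is 0.8 kcal/mol: more, but not twice as much; these numbers are on the change of the kind of energy alone, not on how true the harmonic treatment is.

This pair's own move of the gap, 0.0 kcal/mol, lies within the 1.1 kcal/mol that covers eight cases of ten; the tert-butyl member has the lower barrier in electronic energy and in free energy alike: the order holds.

How often such an estimate holds was counted on some computed cases of the class; for further cases it may hold less often.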